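How much of the bond exchange has actually happened at the top of the climb, when a boron-hydrogen bond adds across the end of a triple bond, and what does that climb cost?

Start with the drawing: `Fc1ccc(C[C:2]#[CH:7])cc1.C1CO[BH:4]O1>>Fc1ccc(C/[CH:2]=[CH:7]/[B:4]2OCCO2)cc1`.

The step drawn here, read from left to right, is a hydroboration of an alkyne by a free monomeric borane, boron and hydrogen adding to one side over four centres.

Partner A is `[CH:7]#[C:2]Cc1ccc(F)cc1`, which bears C2 and C7, and partner B is `[BH:4]1OCCO1`, which bears B4 and H4.

In partner A the triple bond stands at the end of the chain. C7 carries a hydrogen, and C2 carries a methylene group leading to a benzene ring with fluorine at the para position. Partner B is a five-membered ring of boron, two oxygens and two carbons. Boron in that ring carries the hydrogen, and B4 has only H4 and the two ring oxygens around it.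

Now read the bonds. Two have to form, C7-B4 and C2-H4, and one has to break, B4-H4. The triple bond C7-C2 ends up drawn as a double bond, with the boron ring and the methylene group on opposite sides of it. That leaves open questions. Does the step pass through an intermediate? Do the two new bonds keep pace with each other? Which partner gives up electrons, and which one pays for getting into shape?

On the first question, the path runs in one stage. To judge progress, a yardstick is needed: by bond order is meant the Wiberg bond order in the IAO basis, by charge the IAO charge, at B3LYP-D3(BJ)/def2-SVP.

The optimised saddle point has 1.74 Å for C7-B4 and 1.71 Å for C2-H4 and 1.27 Å for B4-H4 at the transition state. For scale, the path begins with a B4-H4 distance of 1.20 Å at the reactant end of the path and ends with a C7-B4 distance of 1.55 Å at the product end of the path and a C2-H4 distance of 1.10 Å.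

How far has each bond come? C7-B4 has covered 55% of the way to its product bond order at the transition state, C2-H4 has covered 18% of the way to its product bond order, and B4-H4 has covered 30% of the way to its product bond order. In the calculation, at the transition state, C2-H4 is less advanced than C7-B4, and at the transition state, B4-H4 is less advanced than C7-B4. The bond order of C7-B4 at the transition state, 0.56, is larger than that of C2-H4, 0.16. Across the whole exchange, the three forming and breaking bonds have made 34% of their change in bond order on average at the transition state, and the transition state is early.

Now the direction of electron flow. Partner A has given up 0.23 e of charge at the transition state, and partner B has taken up 0.23 e of charge at the transition state. The atom to watch in partner A is C2, which carries the former H4 in the product. It moves from a charge of -0.02 e on C2 at the reactant end of the path to a charge of 0.13 e on C2 at the transition state.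

Then comes the price of all this. Unless something else is named, an energy here is a free energy (low modes after Grimme, 1 M) at ωB97M-V/def2-TZVP on geometries from B3LYP-D3(BJ)/def2-SVP in the gas phase and a barrier is counted from the separated molecules. For this step the calculation gives a barrier that comes to 43.5 kcal/mol in free energy (low modes after Grimme, 1 M) above the separated molecules at ωB97M-V/def2-TZVP//B3LYP-D3(BJ)/def2-SVP in the gas phase.

Who pays for the bending? The electronic distortion energy of partner B at B3LYP-D3(BJ)/def2-SVP in the gas phase, 28.4 kcal/mol, is larger than that of partner A, 9.9 kcal/mol. On the electronic books, the 9.9 kcal/mol of electronic energy to distort partner A, the 28.4 kcal/mol of electronic energy to distort partner B and the electronic interaction energy of -8.2 kcal/mol between them add up to the barrier of 30.1 kcal/mol in electronic energy above the separated molecules at B3LYP-D3(BJ)/def2-SVP in the gas phase.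

Where does the step finish? The computed close of the step is a reaction energy that comes to -35.6 kcal/mol in free energy (low modes after Grimme, 1 M) between the separate, relaxed molecules of the two sides at ωB97M-V/def2-TZVP//B3LYP-D3(BJ)/def2-SVP in the gas phase.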